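`C[C:3](C)=[CH2:10].C[C:9](=[O:8])[O:6][OH:5]`

In both reactions the oxidant is the same peracid, `C[C:9](=[O:8])[O:6][OH:5]`, and the same atoms do the work. O5 is handed to the double bond, and an epoxide and acetic acid come out. C10-O5 and C3-O5 form, O5-O6 and O5-H5 break, and H5-O8 forms as the proton passes to the carbonyl oxygen. The alkene end C10 is a methylene group in both members, and C3 keeps one methyl group in both.

What changes is the other group on C3. In the methyl member the alkene is `[CH2:10]=[C:3](C)C`, in the bromo member `C=C(C)Br`. The varied group sits directly on an atom that receives a new bond. What does this do to the barrier? Which of the bonds around O5 respond to it, and where does the charge go?

The barrier is the opening question. As a convention, energies are given in electronic energy at ωB97M-V/def2-TZVP//B3LYP-D3(BJ)/def2-SVP in the gas phase, unless something else is named, and a barrier is counted from the separated molecules. The calculation finds that from the methyl member to the bromo member the barrier in electronic energy above the separated molecules at ωB97M-V/def2-TZVP//B3LYP-D3(BJ)/def2-SVP in the gas phase goes up by 5.8 kcal/mol, from 21.7 kcal/mol to 27.5 kcal/mol.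

Now to the two saddle points. Throughout, the charges are IAO charges and the bond orders are of Wiberg's kind, in the IAO basis, at B3LYP-D3(BJ)/def2-SVP. As to their place on the path, the transition state is early in both members.

The group stands on C3. How does C3-O5 stand against its twin C10-O5 and against the oxygen-oxygen bond? With bromine on C3, at the transition state of the bromo member, C3-O5 is less advanced than C10-O5, and at the transition state of the bromo member, C3-O5 is less advanced than O5-O6. In the same structure, at the transition state of the bromo member, O5-O6 and C10-O5 are about equally far along.

What of the proton? In the optimised structure, at the transition state of the bromo member, C10-O5 is further along than O5-H5, and at the transition state of the bromo member, H5-O8 and O5-H5 are about equally far along. With two methyl groups on C3, C3-O5 is further along than O5-H5 at the transition state of the methyl member, and at the transition state of the methyl member, O5-O6 is further along than H5-O8.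

How evenly do the bonds change? Computed for both, the synchronicity at the transition state of the bromo member, 0.65, is smaller than that at the transition state of the methyl member, 0.74.

Where does the charge sit on the two carbon atoms of the alkene? At the substituted carbon, the charge on C3 at the transition state of the methyl member, 0.15 e, is more positive than that at the transition state of the bromo member, 0.03 e. At the methylene end, the charge on C10 at the transition state of the bromo member, -0.18 e, is more positive than that at the transition state of the methyl member, -0.21 e.

What is left untouched by the change? On the peracid side, the two members are about the same in the mean share of their change in bond order that the several forming and breaking bonds have made, the charge on O5, the charge on H5, the charge on O6 and the charge on O8, all at the transition state.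

Where does the step end? According to the computed energies of the products, the reaction energy in electronic energy between the separate, relaxed molecules of the two sides at ωB97M-V/def2-TZVP//B3LYP-D3(BJ)/def2-SVP in the gas phase for the methyl member, -51.0 kcal/mol, is lower than that for the bromo member, -49.9 kcal/mol.

One thing remains: the barriers at the level of the geometries themselves. There, the barrier in electronic energy above the separated molecules at B3LYP-D3(BJ)/def2-SVP in the gas phase for the methyl member, 10.9 kcal/mol, is lower than that for the bromo member, 15.0 kcal/mol.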